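The question asks how high the barrier of the step `COC(=O)O[C:9](=[CH2:3])[CH2:6][O:4][S@@:2](C)=O>>COC(=O)O[C:9]([CH2:3][S@:2](C)(=O)=[O:4])=[CH2:6]` stands at each of four levels of theory, and how far each single-point barrier differs from the barrier at the level of the geometry.

At the saddle point, the reacting atoms S2, O4, C6, C9 and C3 form a ring of five atoms.

As drawn, from left to right, this step is a [2,3] rearrangement of an allyl sulfinate to an allyl sulfone.

On the left of the drawing, the methylene carbon C6 carries O4, and O4 is joined to the sulfur S2. C3 is the other methylene end, joined to C9 by a double bond. On the right, S2 is bonded to C3 and carries O4 as a doubly bonded oxygen. C6-O4 breaks and C3-S2 forms. C3-C9 drops to a single bond, C9-C6 rises to a double bond, and O4-S2 rises to a double bond. The methyl group stays on S2 and the methyl carbonate group stays on C9.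

The saddle point and the minima on both sides were optimised at B3LYP-D3(BJ)/def2-SVP in gas phase, and every other level here is a single point on those geometries. Two questions are open. How high is the barrier at each level? What does the reaction energy come to at each level?

For the energies, what follows is electronic energy at B3LYP-D3(BJ)/def2-SVP in the gas phase wherever nothing else is named, with each barrier counted from the reactant at its lowest located minimum. The step has a barrier of 36.9 kcal/mol in electronic energy above the reactant at its lowest located minimum at B3LYP-D3(BJ)/def2-SVP in the gas phase. Turning to the single points, the calculation arrives at a barrier of 34.6 kcal/mol in electronic energy above the reactant at its lowest located minimum at B3LYP-D3(BJ)/6-31G(d)//B3LYP-D3(BJ)/def2-SVP in the gas phase. With that basis set kept and the functional exchanged, the step shows a barrier of 43.7 kcal/mol in electronic energy above the reactant at its lowest located minimum at M06-2X/6-31G(d)//B3LYP-D3(BJ)/def2-SVP in the gas phase. The last single point uses a third functional and a third basis set, and it yields a barrier of 32.2 kcal/mol in electronic energy above the reactant at its lowest located minimum at PBE0-D3(BJ)/def2-TZVP//B3LYP-D3(BJ)/def2-SVP in the gas phase.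

Now the two sides of the drawing, taken as separate molecules. The step has a reaction energy in electronic energy between the separate, relaxed molecules of the two sides at B3LYP-D3(BJ)/def2-SVP in the gas phase that comes to 3.2 kcal/mol. The next single point brings a reaction energy in electronic energy between the separate, relaxed molecules of the two sides at B3LYP-D3(BJ)/6-31G(d)//B3LYP-D3(BJ)/def2-SVP in the gas phase that comes to -0.7 kcal/mol. Then comes a reaction energy in electronic energy between the separate, relaxed molecules of the two sides at M06-2X/6-31G(d)//B3LYP-D3(BJ)/def2-SVP in the gas phase that comes to 0.5 kcal/mol. The last entry in the series is a reaction energy in electronic energy between the separate, relaxed molecules of the two sides at PBE0-D3(BJ)/def2-TZVP//B3LYP-D3(BJ)/def2-SVP in the gas phase that comes to -14.4 kcal/mol.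

What remains is the shift of each barrier, in the same order of levels. To begin, in electronic energy in the gas phase, the change from B3LYP-D3(BJ)/def2-SVP to B3LYP-D3(BJ)/6-31G(d)//B3LYP-D3(BJ)/def2-SVP lowers the barrier, counted from the reactant at its lowest located minimum, by 2.3 kcal/mol. Next, in electronic energy in the gas phase, the change from B3LYP-D3(BJ)/def2-SVP to M06-2X/6-31G(d)//B3LYP-D3(BJ)/def2-SVP raises the barrier, counted from the reactant at its lowest located minimum, by 6.8 kcal/mol. Finally, in electronic energy in the gas phase, the change from B3LYP-D3(BJ)/def2-SVP to PBE0-D3(BJ)/def2-TZVP//B3LYP-D3(BJ)/def2-SVP lowers the barrier, counted from the reactant at its lowest located minimum, by 4.7 kcal/mol.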